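I start at the reactant end of the path, with the bicyclic structure as drawn: `CC(C)(C)[C@H]1[C@H]([N+](=O)[O-])[C@@H]2N=C[C@H]1N=N2`. I write the whole step out: `CC(C)(C)[C@H]1[C@H]([N+](=O)[O-])[C@H:2]2[N:6]=[N:8][C@@H:9]1[CH:1]=[N:4]2>>CC(C)(C)[C@H]1[C@H]([N+](=O)[O-])[CH:2]=[N:4][CH:1]=[CH:9]1.[N:8]#[N:6]`. The step drawn here, read from left to right, is a retro-Diels-Alder loss of dinitrogen from the bicyclic adduct of an azine and an alkene.

Now I read the atoms one by one. C2 and C9 are the two bridgeheads. Each carries one hydrogen. Three bridges join them, and each bridge has two atoms. The first bridge is N6 and N8, joined by a double bond, with N6 on C2 and N8 on C9. The second bridge is C1 and N4, also joined by a double bond, with C1 on C9 and N4 on C2. The third bridge is a pair of saturated carbons. The one on C2 bears the nitro group. The one on C9 bears the tert-butyl group. Any two bridges with the bridgeheads make a ring of six atoms.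

Two bonds must break: C9-N8 and N6-C2. That releases N6 and N8 as dinitrogen, `[N:8]#[N:6]`, and N8-N6 ends as its triple bond. What remains is one ring of six atoms, `CC(C)(C)[C@@H]1[CH:9]=[CH:1][N:4]=[CH:2][C@H]1[N+](=O)[O-]`. In that ring C9-C1 rises to a double bond. C2-N4 rises to a double bond too. N4-C1 drops to a single bond. The nitro group and the tert-butyl group stay on their carbons.

The drawing ends there. For the path I turn to the calculation, and I fix its terms now. The level is B3LYP-D3(BJ)/def2-SVP in the gas phase and the energies are given in electronic energy, unless something else is named; a barrier is counted from the minimum at the reactant end of the path. By bond order is meant the Wiberg bond order in the IAO basis.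

I take the saddle point as my next stop. Where on the path does the transition state lie? The transition state comes at 28% of the stretch of the path in which the bonds change. Judged by how far the bond changes have come, the transition state is early.

I read C9-N8 and N6-C2 at that point. At 28% of the stretch of the path in which the bonds change the electronic energy at B3LYP-D3(BJ)/def2-SVP in the gas phase is 8.3 kcal/mol above the minimum at the reactant end of the path, with C9-N8 at 1.85 Å (bond order 0.56), N6-C2 at 1.83 Å (0.56). The calculation gives a barrier in electronic energy above the minimum at the reactant end of the path at B3LYP-D3(BJ)/def2-SVP in the gas phase that comes to 8.3 kcal/mol, and right beside it a barrier in electronic energy above the minimum at the reactant end of the path at ωB97M-V/def2-TZVP//B3LYP-D3(BJ)/def2-SVP in the gas phase that comes to 11.9 kcal/mol.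

Now the second matter, the two breaking bonds. Do C9-N8 and N6-C2 change one after the other, or together? Along the path C9-N8 and N6-C2 change together. C9-N8 and N6-C2 are about equally far along at the transition state. C9-N8 is half changed at 34% of the stretch of the path in which the bonds change. N6-C2 is half changed at 34% of that stretch. The path runs in one stage.

I move on along the path and keep my eye on C9 and N6. At 76% of the stretch of the path in which the bonds change the electronic energy at B3LYP-D3(BJ)/def2-SVP in the gas phase is 11.6 kcal/mol below the minimum at the reactant end of the path, with C9-N8 at 2.35 Å (bond order 0.10), N6-C2 at 2.30 Å (0.11). At 76% of that stretch the path is not yet at its end: the energy there lies 21.9 kcal/mol above the minimum at the product end of the path. The calculation closes the step with a -33.5 kcal/mol reaction energy in electronic energy between the minima at the two ends of the path at B3LYP-D3(BJ)/def2-SVP in the gas phase.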